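In `COC[C@H:4](C)[OH:7].C[CH:5]=[O:8]>>COC[C:4](C)=[O:7].C[CH2:5][OH:8]` the bonds to make are H4-C5 and H7-O8, and the bonds to break are H4-C4 and O7-H7. As drawn, from left to right, this step is an uncatalysed transfer of two hydrogens from an alcohol to a carbonyl group. The alcohol on the left is a secondary alcohol: a three-carbon chain with the hydroxyl oxygen O7 on its middle carbon, C4, and a methoxy group on one end carbon. C4 carries four different things: H4, O7, a methyl group and the methylene that leads to the methoxy oxygen, so it is a stereocentre, drawn with a defined configuration. O7 carries H7. The two hydrogens that move, H4 and H7, thus start on neighbouring atoms of the same molecule, one on carbon and one on oxygen. The other molecule is acetaldehyde. Its carbonyl carbon C5 carries a methyl group and one hydrogen of its own, and it is double-bonded to O8. C5 takes up H4 and O8 takes up H7. Both molecules are neutral, with no formal charge on any atom, and the drawing holds nothing beyond these two molecules. The methoxy group, the methylene and both methyl groups carry no labels, and every carbon-carbon bond stays as drawn. C4-O7 rises to a double bond and C5-O8 drops to a single bond. New on the right are a ketone, methoxyacetone, in which C4 has lost its stereocentre and bears a double-bonded O7, and ethanol, in which C5 bears the former H4 and O8 bears the former H7. Electronic energies in the gas phase, barriers from the separated molecules; both levels on geometries from B3LYP-D3(BJ)/def2-SVP. 19.7 kcal/mol at B3LYP-D3(BJ)/def2-SVP, 28.6 kcal/mol at ωB97M-V/def2-TZVP: this step's barrier moves by +8.9 kcal/mol between the two. Over 123 steps of the class, computed alike, that change has a median of +9.2 kcal/mol; its middle eight tenths run from +8.6 kcal/mol to +10.0 kcal/mol: this step lies inside that span. Add the class's median to a barrier at B3LYP-D3(BJ)/def2-SVP: in eight of ten or more of these steps the sum lay within 0.8 kcal/mol of the barrier at ωB97M-V/def2-TZVP; on a next step of the class allow for as much. On this step itself 19.7 kcal/mol with the median added gives 28.9 kcal/mol, 0.3 kcal/mol from the 28.6 kcal/mol at ωB97M-V/def2-TZVP: within that allowance; with nothing added the two barriers lie 8.9 kcal/mol apart; this step is itself among the 123 steps counted.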